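`C1CC1/[CH:1]=[CH:7]/[CH:2]=[CH2:9].O=C[CH:8]=[CH2:5]>>O=C[C@@H:8]1[C@@H:1](C2CC2)[CH:7]=[CH:2][CH2:9][CH2:5]1`

`C1CC1/[CH:1]=[CH:7]/[CH:2]=[CH2:9].O=[N+]([O-])[CH:8]=[CH2:5]>>O=[N+]([O-])[C@@H:8]1[C@@H:1](C2CC2)[CH:7]=[CH:2][CH2:9][CH2:5]1`

As drawn, from left to right, either reaction is a Diels-Alder reaction.

Both reactions use the same diene, a four-carbon chain C1, C7, C2, C9 with double bonds at C1-C7 and C2-C9, a cyclopropyl ring on C1 and a methylene end at C9. Both also use a partner with a double bond C5-C8, in which C5 is a methylene end. In the formyl member this partner is propenal, and in the nitro member it is nitroethene. In each member two bonds form: C9-C5 joins the two methylene ends, and C1-C8 joins the cyclopropyl-bearing end of the diene to the substituted alkene carbon. As drawn, no bond breaks. C9-C2, C7-C1 and C5-C8 each drop to a single bond, and C2-C7 rises to a double bond. The one group that is changed stands on C8: a formyl group in the formyl member, attached through carbon, and a nitro group in the nitro member, attached through nitrogen. C8 gains a bond, so the changed group sits directly on a reacting atom. Each product has a six-membered carbon ring, C8, C1, C7, C2, C9, C5, with a double bond at C7-C2, the cyclopropyl ring on C1, and the formyl or nitro group on the neighbouring C8.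

Which barrier is the lower is said only for gaps over 1.0 kcal/mol; the geometries come from B3LYP-D3(BJ)/def2-SVP for both kinds of energy, the harmonic frequencies from the same level; both members' barriers are counted from the separated molecules; the level B3LYP-D3(BJ)/def2-SVP and the gas phase hold for every barrier here; 298.15 K and 1 atm, ideal gas, are the conditions of the free energies; two freely moving molecules have become one body at the saddle point, which trades translation and rotation for vibration, and the free energy counts this trade where the electronic energy does not. The members are compared by their exo transition states, and the endo ones are left out. For the formyl member the barrier in electronic energy is 9.1 kcal/mol, for the nitro member it is 5.0 kcal/mol; the gap is 4.1 kcal/mol, and the lower barrier is the nitro member's. In free energy, the formyl member has a barrier of 23.8 kcal/mol and the nitro member one of 20.2 kcal/mol; the nitro member's is the lower by 3.6 kcal/mol. Going from electronic energy to free energy, the barrier of the formyl member moves by +14.7 kcal/mol, that of the nitro member by +15.2 kcal/mol; taken as the nitro member's barrier less the formyl member's, the gap is -4.1 kcal/mol in electronic energy and -3.6 kcal/mol in free energy, a move of 0.5 kcal/mol. With 3,505 pairs of 3,749 reactions of this class counted, 15.0 kcal/mol is the median size of a barrier's move and 0.3 kcal/mol that of a gap's; eight of ten gaps move by 0.7 kcal/mol or less; of the 2,051 pairs whose gap is called in electronic energy, the order is kept in free energy by 1,832, turned round by 1 and too close to call for 218; this pair is one of those counted. If a further pair of this class is in question, the estimate of the gap in free energy is the gap in electronic energy, to within 0.7 kcal/mol in eight cases of ten; a barrier by itself moves by 15.0 kcal/mol in the median, at least twice as far as a gap (0.3 kcal/mol); these numbers leave aside how near the harmonic treatment comes to the truth. The gap of this pair moves by 0.5 kcal/mol, which lies within the 0.7 kcal/mol of eight in ten; and the order stands: the lower barrier is the nitro member's in electronic energy and in free energy.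

How often such an estimate holds was counted on some computed cases of the class; for further cases it may hold less often.

B3LYP-D3(BJ)/def2-SVP puts the electronic barriers too low: on the same geometries ωB97M-V/def2-TZVP gives 16.7 kcal/mol for the formyl member and 14.4 kcal/mol for the nitro member.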